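Notes to self on this cycloaddition, so I can rerun it in my head later. The forecaster could see the structures, the bonds that change, the level and the medium, and it could see no number of the calculation.

The step as drawn is `CC(C)C[C:6]([C:2](C)=[O:8])=[C:10]=[O:5].CO[C:4]#[CH:1]>>CO[c:4]1[o:8][c:2](C)[c:6](CC(C)C)[c:10](=[O:5])[cH:1]1`. The step drawn here, read from left to right, is a [4+2] cycloaddition of an alpha-oxoketene with an alkyne to a 4H-pyran-4-one. Partner A is `C[C:2](=[O:8])[C:6](=[C:10]=[O:5])CC(C)C`, which bears C2, O5, C6, O8 and C10, and partner B is `[CH:1]#[C:4]OC`, which bears C1 and C4.

First, what the drawing gives. In partner A, C2 carries a methyl group and the ketone oxygen O8. C6 carries the isobutyl group and joins C2 to the ketene carbon C10, and C10 holds O5 by a double bond. In partner B, C4 carries the methoxy group and C1 carries the terminal hydrogen. Two bonds form, O8-C4 and C10-C1. The product as drawn has one six-membered ring with a single ring oxygen. Three questions to carry forward: how long are the two new bonds at the saddle point, how far along the path does that point lie, and how high does it stand?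

The forecaster reasoned that the ketene carbon C10 would be strongly electrophilic, with the conjugated ketone activating it further. It reasoned that the methoxy group would push electron density onto C1, and that C4 would pair with O8. The forecaster expected C10-C1 to lead clearly at the saddle point, and it expected O8-C4 to lag as little more than an incipient contact. It expected C10-C1 to be somewhat stretched past a typical forming carbon-carbon distance, and it expected O8-C4 to stay a long way from its product value. The forecaster concluded that one formed bond beside one long contact should mean an early transition state. The forecaster thought that the reactive ketene and the donating alkyne should keep the barrier from the complex down, and that the highly exergonic ring formation should help too.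

Now the calculation. The saddle point has a single imaginary frequency of 254i cm-1. The new carbon-carbon bond comes in with a C10-C1 distance of 2.10 Å at the transition state. The forecast of 2.15 Å for C10-C1 was 0.05 Å too long, which counts as a hit. On the oxygen side the optimised structure has an O8-C4 distance of 2.61 Å. The forecast of 2.75 Å for O8-C4 was 0.14 Å too long, which counts as a hit. To set beside these two there are a C10-C1 distance of 1.45 Å at the product end of the path and an O8-C4 distance of 1.34 Å.

Next, how far the bonds have come, and a note on terms: by bond order is meant the Wiberg bond order in the IAO basis, by charge the IAO charge, at B3LYP-D3(BJ)/def2-SVP. The structure at the saddle point carries C10-C1 with a bond order of 0.31 at the transition state and O8-C4 with a bond order of 0.03. C10-C1 stands at 27% of its change in bond order, and O8-C4 stands at 3% of its change in bond order. On average the two forming bonds stand at 15% of their change in bond order. The blind forecast that the transition state would be early holds: this is an early transition state.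

The motion across the saddle point is worth writing down as well: C10-C1 makes up 93% of the stretching of the two forming bonds in the imaginary mode, and O8-C4 makes up 7% of the stretching of the two forming bonds in the imaginary mode. Inside partner B, the structure has C4-C1 with a bond order of 2.40 at the transition state. Inside partner A, it has C6-C10 with a bond order of 1.45 and C2-C6 with a bond order of 1.16. Between the two molecules, partner B has given up 0.22 e of charge at the transition state, and partner A has taken up 0.22 e of charge at the transition state. On the orbital side, the gap from the HOMO of partner B to the LUMO of partner A at B3LYP-D3(BJ)/def2-SVP, 5.3 eV, is smaller than the gap from the HOMO of partner A to the LUMO of partner B at B3LYP-D3(BJ)/def2-SVP, 8.0 eV.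

Last question, the height. For all energies here, barriers are counted from the complex of the two partners; unless something else is named they are given in free energy (harmonic, 1 atm), in the gas phase, at M06-2X/def2-TZVP//B3LYP-D3(BJ)/def2-SVP. As for its course, the path runs in one stage. The calculation assigns the step a reaction energy in free energy (harmonic, 1 atm) between the minima at the two ends of the path at M06-2X/def2-TZVP//B3LYP-D3(BJ)/def2-SVP in the gas phase that comes to -57.4 kcal/mol. The climb to the saddle point comes out as a barrier of 20.6 kcal/mol in free energy (harmonic, 1 atm) above the complex of the two partners at M06-2X/def2-TZVP//B3LYP-D3(BJ)/def2-SVP in the gas phase. The blind forecast of 17.0 kcal/mol for the barrier in free energy (harmonic, 1 atm) above the complex of the two partners at M06-2X/def2-TZVP//B3LYP-D3(BJ)/def2-SVP in the gas phase was 3.6 kcal/mol too low.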